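How far along its path does the saddle point of this step lie, and does the step go with the others of its class?

Start at the reactant end of the path, before any bond has started to change, and look at what is drawn: `COC(=O)c1cccc([C:9]#[N+:7][S-:2])c1.Br[C:6]#[CH:8]>>COC(=O)c1cccc(-[c:9]2[n:7][s:2][cH:8][c:6]2Br)c1`. As drawn, from left to right, this step is a 1,3-dipolar cycloaddition of a nitrile sulfide to an alkyne.

Take the left-hand molecule atom by atom, `COC(=O)c1cccc([C:9]#[N+:7][S-:2])c1`. A benzene ring carries two groups in a meta relation: a methyl ester group and the chain of C9, N7 and S2. C9 is joined to the benzene ring by a single bond and to N7 by a triple bond, and N7 is joined to S2. As drawn, N7 has a formal positive charge and S2 a formal negative charge. S2 carries nothing further. The second molecule, `Br[C:6]#[CH:8]`, is bromoacetylene, two carbon atoms joined by a triple bond: C6 bears the bromine atom and C8 bears the hydrogen atom.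

Now read across to the right-hand side, `COC(=O)c1cccc(-[c:9]2[n:7][s:2][cH:8][c:6]2Br)c1`. Two bonds form, C9-C6 and S2-C8. C9 is joined to the carbon that bears bromine, and S2 to the carbon that bears hydrogen. C9-N7 and C6-C8, each drawn as a triple bond on the left, stand on the right as bonds of the new ring. The product holds a five-membered ring. Going round it, one meets C9, N7, S2, C8 and C6, and then C9 again.

Next, the groups on that ring. C9 bears the aryl group, C6 bears bromine, and C6 is bonded to C9, so the aryl group and the bromine atom stand on neighbouring ring atoms. C8 bears its hydrogen atom and is bonded to S2. N7 and S2 carry no group and are bonded to each other. The ester group stands on the benzene ring, two ring bonds away from the carbon that holds C9, and on none of the reacting atoms.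

Where, between these two ends of the path, does the saddle point lie for C9-C6 and S2-C8?

Energies are electronic, at B3LYP-D3(BJ)/def2-SVP in the gas phase, counted from the complex of the two partners; how far a bond has come means the share made of its change in Wiberg bond order between the path's two ends. 15.7 kcal/mol up to the saddle point, -75.5 kcal/mol from end to end of the path. At the saddle point C9-C6 measures 2.39 Å (bond order 0.20) and S2-C8 measures 2.67 Å (bond order 0.25). At the saddle point the two forming bonds have come 18% of their way on the mean; its class, 205 steps computed alike, has a median of 18%, with eight of ten from 16% to 20%: this step lies inside that span. These steps split at their median reaction energy, -75.4 kcal/mol: the more downhill half has its saddle points at a median of 17%, the other half at 19%: in this class the bonds have come less far at the saddle points of the more downhill steps; this step is of the more downhill half. Taken class by class, 87 classes computed alike: the classes' saddle points lie at a median of 27% in the third with the most downhill median reaction energies (-107.9 kcal/mol to -31.5 kcal/mol), 39% in the middle third, 51% in the third at the uphill end (-9.5 kcal/mol to +39.7 kcal/mol); this step's class, at -75.4 kcal/mol, belongs to the first third; for related steps textbooks know this direction, the more downhill the earlier the saddle point, as the Hammond postulate. On a next step of this step's class allow for 2 points to either side of the class's median: eight of ten or more of its steps lie within that; less far the more downhill that next step is. On the same geometries the more reliable ωB97M-V/def2-TZVP gives this step a reaction energy of -84.5 kcal/mol. At ωB97M-V/def2-TZVP the median reaction energy for this step's class would be about -83 kcal/mol in place of -75.4 kcal/mol.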